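The bonds to be made and broken are named by the labels of `N#C/[CH:6]=[CH:9]\[CH2:5][N:1]=[N+:3]=[N-:4]>>N#C[C@H:6]([CH:9]=[CH2:5])[N:4]=[N+:3]=[N-:1]`: N4-C6 forms and N1-C5 breaks. The step drawn here, read from left to right, is a [3,3]-sigmatropic shift of an allylic azide (Winstein rearrangement). In the reactant, a chain of three carbons, C6, C9 and C5, carries the cyano group on C6 and the azide group on C5, bonded through N1. C5 is a methylene carbon, and the double bond C9-C6 is drawn with the cyano group and C5 cis to each other. Within the azide group, N1 is the nitrogen bonded to carbon, N3 the central nitrogen and N4 the terminal one. C9-C6 drops to a single bond and C5-C9 rises to a double bond. In the product, the azide group stands on C6, bonded through N4, with N1 as its terminal nitrogen. C6 carries one hydrogen, the cyano group, the azide group and C9, and is a stereocentre drawn with one configuration, while C9 and C5 make up a vinyl group. Nothing was optimised in a solvent model: the gas-phase geometries are kept, and the energy in such a model is computed on them as they are; a barrier is counted from the reactant at its lowest located minimum; all barriers rest on electronic energies from B3LYP-D3(BJ)/def2-SVP. For this step the calculation gives a barrier of 29.4 kcal/mol in the gas phase and of 29.2 kcal/mol in a conductor-like polarizable continuum model of toluene: the change of medium shifts the barrier by -0.2 kcal/mol. In the class as counted, 140 steps, the shifts centre on a median of -0.9 kcal/mol, with eight of ten inside -1.4 kcal/mol to -0.4 kcal/mol; this step is one of the counted; it lies above that span. Should a further step of the class come up, to get the barrier in the conductor-like model of toluene, take 0.9 kcal/mol off the one in the gas phase, plus or minus 0.5 kcal/mol (so far does the span reach from its median); the margin is on the shift alone, not on how true the continuum model is; at 0.5 kcal/mol the margin is over half of the median's 0.9 kcal/mol: the rule says which way the barrier shifts rather than how far. With this step's own numbers the rule reads 29.4 kcal/mol less 0.9 kcal/mol, or 28.5 kcal/mol, beside 29.2 kcal/mol computed in the conductor-like model of toluene; the two lie 0.7 kcal/mol apart, outside the margin; with nothing taken off the gap would be 0.2 kcal/mol: on this step the rule does worse than leaving the barrier as it is.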